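Two bonds to make and one to break, all in `FC(F)(F)C[C:5]#[CH:4].C1CO[BH:1]O1>>FC(F)(F)C/[CH:5]=[CH:4]/[B:1]1OCCO1`: C4-B1 and C5-H1 form, and B1-H1 breaks. Let us read the board from the left. In `[CH:4]#[C:5]CC(F)(F)F` the triple bond is C4-C5. C4 is the terminal carbon and carries its own hydrogen; C5 carries a methylene group, and the trifluoromethyl group stands on that methylene. The partner `[BH:1]1OCCO1` is a five-membered ring. Its boron, B1, is bonded to two ring oxygens and to H1. On the right stands `FC(F)(F)C/[CH:5]=[CH:4]/[B:1]1OCCO1`: C4 now carries B1, C5 now carries the former H1, and C4-C5 is drawn double where the left side has it triple. C4 keeps its own hydrogen on both sides. H1 stands on B1 on the left and on C5 on the right, so it has to change partners.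

As drawn, from left to right, this step is a hydroboration of an alkyne by a free monomeric borane, boron and hydrogen adding to one side over four centres.

What is open at the board is the route between these two sides: how the three bonds stand along the way, how high the climb is, and where its top lies. We will follow the path from the left side to the right, and we need two conventions on the board for that. What follows is electronic energy at B3LYP-D3(BJ)/def2-SVP in the gas phase, with each barrier counted from the complex of the two partners, wherever nothing else is named. Bond orders are Wiberg bond orders in the IAO basis.

We start with the four atoms in play, B1, C4, C5 and H1: the point at 2% of the stretch of the path in which the bonds change has an electronic energy at B3LYP-D3(BJ)/def2-SVP in the gas phase of 19.9 kcal/mol above the complex of the two partners, with 2.36 Å for C4-B1 (bond order 0.13), 2.31 Å for C5-H1 (0.00), 1.20 Å for B1-H1 (0.93).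

Where does the transition state lie? The transition state lies at 41% of the stretch of the path in which the bonds change.

How high is the climb to it? The climb comes out as a 39.0 kcal/mol barrier in electronic energy above the complex of the two partners at B3LYP-D3(BJ)/def2-SVP in the gas phase. Beside it stands a 39.3 kcal/mol barrier in electronic energy above the complex of the two partners at ωB97M-V/def2-TZVP//B3LYP-D3(BJ)/def2-SVP in the gas phase.

How far have the three bonds come at that saddle point? Early or late is judged here by the bond orders: on average the three forming and breaking bonds have come 34% of their way at the transition state (early under 40%, late over 60%), which makes it early; the place on the way, in per cent of the stretch, is a second measure.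

And of the two bonds that form, C4-B1 and C5-H1, which has come further there? At the transition state, C5-H1 is less advanced than C4-B1.

Over the stretch we are following, along the path the bonds change in one stage.

Then we return to H1 and its two neighbours, B1 and C5: the point at 50% of the stretch of the path in which the bonds change has an electronic energy at B3LYP-D3(BJ)/def2-SVP in the gas phase of 33.1 kcal/mol above the complex of the two partners, with 1.66 Å for C4-B1 (bond order 0.70), 1.40 Å for C5-H1 (0.42), 1.35 Å for B1-H1 (0.43). At 50% of that stretch the path is not yet at its end: the energy there lies 81.6 kcal/mol above the minimum at the product end of the path. Next comes a -48.5 kcal/mol reaction energy in electronic energy between the minima at the two ends of the path at B3LYP-D3(BJ)/def2-SVP in the gas phase.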